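Exam question: follow the reaction `CC(C)[N:6]=[N+:7]=[N-:1].O=[N+]([O-])[C:3]1=[CH:4]CCC1>>CC(C)[N:6]1[N:7]=[N:1][C@:3]2([N+](=O)[O-])CCC[C@H:4]12` from the structures along its path, and state where the transition state lies and how high its barrier stands.

The left partner is an organic azide, a chain of three nitrogen atoms. N6 carries the isopropyl group and is drawn double to N7; N7 bears the formal positive charge and is drawn double to N1; N1 is the terminal atom and bears the formal negative charge. The right partner is a cyclopentene: a five-membered carbon ring with one double bond, between C3 and C4. C3 carries the nitro group and has no hydrogen; C4 carries one hydrogen and is bonded to a methylene group of the ring. The other ring neighbour of C3 is a methylene group as well.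

The step drawn here, read from left to right, is a 1,3-dipolar cycloaddition of an azide to an alkene.

The drawn product shows what has to change. Two bonds form, N6-C4 and N1-C3. C4-C3 drops to a single bond. N6-N7 drops to a single bond. N7-N1 is drawn double on both sides. The new ring holds N6, N7, N1, C3 and C4, and it shares C4-C3 with the carbon ring, so the product is a fused bicycle. C3 keeps the nitro group and now bears N1; C4 keeps its hydrogen and now bears N6, and the isopropyl group stays on N6. The formal charges on the azide chain are gone, and those of the nitro group remain.

Unless something else is named, an energy here is an electronic energy at B3LYP-D3(BJ)/def2-SVP in the gas phase and a barrier is counted from the complex of the two partners. Charges are IAO charges and bond orders are Wiberg bond orders in the IAO basis.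

Look at the pairs N6 and C4, N1 and C3. At 2% of the stretch of the path in which the bonds change, the electronic energy at B3LYP-D3(BJ)/def2-SVP in the gas phase is 6.4 kcal/mol above the complex of the two partners, with N6-C4 at 2.43 Å (bond order 0.08), N1-C3 at 2.71 Å (0.04).

Where does the transition state lie? The transition state comes at 42% of the stretch of the path in which the bonds change.

How high is the barrier? The calculation finds a barrier that comes to 15.3 kcal/mol in electronic energy above the complex of the two partners at B3LYP-D3(BJ)/def2-SVP in the gas phase, and beside it stands a barrier that comes to 18.1 kcal/mol in electronic energy above the complex of the two partners at ωB97M-V/def2-TZVP//B3LYP-D3(BJ)/def2-SVP in the gas phase.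

The bonds to read at that saddle point are again N6-C4 and N1-C3. At 42% of the stretch of the path in which the bonds change, the electronic energy at B3LYP-D3(BJ)/def2-SVP in the gas phase is 15.3 kcal/mol above the complex of the two partners, with N6-C4 at 2.05 Å (bond order 0.39), N1-C3 at 2.26 Å (0.28).

Beyond this point, the point at 42% of that stretch is not the path's end: its energy stands 38.2 kcal/mol above the minimum at the product end of the path. The path has a reaction energy of -22.9 kcal/mol in electronic energy between the minima at the two ends of the path at B3LYP-D3(BJ)/def2-SVP in the gas phase.

Is the transition state early or late? At the transition state the two forming bonds stand, on average, at 34% of their change in bond order; under 40% counts as early and over 60% as late, so it is early; the per cent of the stretch measures something else, the place on the way.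

Along the path the bonds change in one stage.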